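The bonds to account for in `C[C@@H:4]1[C:7](F)=[CH:1][CH2:3][S:6]1(=O)=O>>C/[CH:4]=[C:7](\F)[CH:1]=[CH2:3].O=[S:6]=O` are C4-S6 and C3-S6: both break, and no new pair of atoms gets joined. For my own reference, the reactant is a five-membered cyclic sulfone with one double bond in the ring. Going round from sulfur: S6 carries two doubly bonded oxygens and is joined to C4 and C3. C4 is a stereocentre with a methyl group and one hydrogen, and its other neighbour is C7. C7 carries the fluorine and is doubly bonded to C1, which has one hydrogen. C3 is the methylene between C1 and S6. S6 leaves with its two oxygens as sulfur dioxide. In the open carbon chain, C4-C7 rises to a double bond, C1-C3 rises to a double bond, and C7-C1 drops to a single bond. The result is a fluorinated diene with a methylene end at C3, and the double bond at C4 and C7 is stereogenic, drawn in the (Z) form.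

We have computed 34 reactions of this reaction's class ourselves and counted them into a card (the numbers of one class's reactions, counted together); as drawn, each of them is a cheletropic loss of sulfur dioxide from a 3-sulfolene to a diene; these reactions all start from a 2-methyl-3-sulfolene with a group at position 3, or a 2-phenyl-3-sulfolene with a group at position 3 or 4; the card takes, of each reaction, the path that forms the new stereogenic double bond in the (Z) form. The level is ωB97M-V/def2-TZVP//B3LYP-D3(BJ)/def2-SVP in the gas phase, the energies are electronic, and a barrier counts from the minimum at the reactant end of the path. The card's barriers: median 33.0 kcal/mol; eight in ten from 31.9 kcal/mol to 37.2 kcal/mol. How far the median of the others carries as an estimate, the members show: left out in turn and given it, they are missed by 1.5 kcal/mol on the mean; for 74% of them it lies within two kcal/mol. Estimated from the other members alone, this reaction's barrier is 33.0 kcal/mol. Computed for this reaction itself, the barrier is 31.9 kcal/mol. Held against the range that eight in ten of the card's barriers fill, this barrier lies at its lower edge, within 0.1 kcal/mol of that end. The estimate stands 1.1 kcal/mol too high, which is smaller than the 1.5 kcal/mol that the card errs by on the mean. The card tells the two breaking bonds by their length: in each of its reactions the shorter one and the longer one; at the saddle point, the card has the shorter breaking bond (C4-S6 here) between 2.17 Å and 2.29 Å in eight of ten reactions and estimates 2.21 Å; calculated: 2.19 Å; the card has the longer breaking bond (C3-S6 here) between 2.36 Å and 2.52 Å in eight of ten reactions and estimates 2.41 Å; calculated: 2.40 Å.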